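Question: for the rearrangement `C1[CH2:2][CH2:6][CH:4]1[O+:8]=[CH-:9]>>C1[CH2:2][CH:4]1[CH2:6][CH:9]=[O:8]`, what did a forecast made from the structures alone say about the barrier, the changing bonds and the look of the transition state, and what does the calculation give on each item?

The forecaster could see the two drawn structures and the bonds that change; it could see no length, no bond order and no energy. The reactant `[CH-:9]=[O+:8][CH:4]1C[CH2:2][CH2:6]1` is a four-membered carbon ring whose carbon C4 carries O8, and O8 is drawn with a positive formal charge and a double bond to C9, which is drawn with a negative one. The product `[O:8]=[CH:9][CH2:6][CH:4]1C[CH2:2]1` is a three-membered carbon ring on which a methylene group, C6, carries an aldehyde group made of C9 and O8. Between the two pictures C6-C2 breaks and O8-C4 breaks, while C9-C6 forms and C4-C2 forms. The reacting atoms make up a ring of five atoms at the saddle point.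

The forecaster reasoned that the carbon-oxygen bond to the ring was weak and that C4 would become electrophilic as this bond stretched. It reasoned that C2 would then shift from C6 to C4, so that the developing charge would be stabilised by the ring shift. The forecaster thought that the barrier would be set mainly by loosening the carbon-oxygen bond, and it expected a moderate height for that reason. The forecaster judged the step to be very exothermic, since a high-energy carbene would be exchanged for a stable carbonyl group. From this it expected a transition state that would resemble the reactant, an early one. The forecaster therefore expected C4-C2 to be still long there, and it expected C6-C2 to be only slightly stretched.

The saddle point and the energies at ωB97X-D3/def2-TZVP are those of the data set of Grambow, Pattanaik and Green: electronic energies with zero-point energy in the gas phase, each side as the set optimised it. The set checked that the motion of the imaginary mode fits the bonds that change and reports no path followed down from the saddle point. Bond orders (Wiberg, IAO basis) and IAO charges are ours, at B3LYP-D3(BJ)/def2-SVP on the set's geometries, as is any energy named at that level. The set lists the step the other way round, so the barrier at the set's level is counted from the set's energies of the saddle point and of the side told here as the reactant.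

The ring bond that breaks comes up as the opening item. The optimised structures have C6-C2 at 1.55 Å in the reactant and C6-C2 at 1.92 Å at the transition state. On this length, the forecast of 1.80 Å for C6-C2 came out 0.12 Å too short, which counts as a hit. Its partner is the ring bond that closes the three-membered ring. In the calculation it stands as C4-C2 at 1.80 Å, against C4-C2 at 1.50 Å in the product. The blind forecast of 2.00 Å for C4-C2 at the transition state came out 0.20 Å too long. The two bonds that tie the ring to the oxygen and carbon fragment are next: the saddle point shows O8-C4 at 2.02 Å and C9-C6 at 2.30 Å.

How far has each bond come at the saddle point? Among the breaking bonds, C6-C2 stands at 50% of its change in bond order, and O8-C4 stands at 65% of its change in bond order. Among the forming bonds, C9-C6 stands at 30% of its change in bond order, and C4-C2 stands at 42% of its change in bond order. Over all four, on average the four forming and breaking bonds stand at 47% of their change in bond order. As to the look of the transition state: the blind forecast that the transition state would be early does not hold: this is a central transition state.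

The energies remain. The calculation gives a reaction energy of -61.9 kcal/mol. For the way back it finds a reverse barrier of 110.3 kcal/mol above the product. In the forward direction the saddle point stands as a 48.4 kcal/mol barrier above the reactant. Concerning that height, the blind forecast of 27.0 kcal/mol for the barrier came out 21.4 kcal/mol too low.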